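In `Fc1cc(F)cc(/[N:3]=[CH:2]/[CH:8]=[CH:6]\[CH3:1])c1>>Fc1cc(F)cc([NH:3]/[CH:2]=[CH:8]\[CH:6]=[CH2:1])c1`, the bond to be made is H1-N3 and the bond to be broken is H1-C1. The step drawn here, read from left to right, is a [1,5] sigmatropic shift of hydrogen from a methyl group, cis to the imine carbon and facing the lone pair of nitrogen, to the nitrogen of a 1-azadiene, giving a dienamine. The reactant `[CH3:1]/[CH:6]=[CH:8]\[CH:2]=[N:3]\c1cc(F)cc(F)c1` is an imine whose nitrogen N3 carries a phenyl ring with a fluorine atom at each of the two meta positions. N3 is double-bonded to C2, C2 is singly bonded to C8, C8 is double-bonded to C6, and C6 is singly bonded to C1, the methyl carbon, which bears H1 and two further hydrogens. C2, C8 and C6 each bear one hydrogen. In the same step, C2-N3 drops to a single bond, C8-C2 rises to a double bond, C6-C8 drops to a single bond and C1-C6 rises to a double bond. In the product `[CH2:1]=[CH:6]/[CH:8]=[CH:2]\[NH:3]c1cc(F)cc(F)c1`, N3 bears the former H1 and C1 is a methylene end with two hydrogens. Counted from the reactant at its lowest located minimum: electronic energies, gas phase, geometries from B3LYP-D3(BJ)/def2-SVP throughout. 26.1 kcal/mol at B3LYP-D3(BJ)/def2-SVP, 30.6 kcal/mol at ωB97M-V/def2-TZVP: this step's barrier moves by +4.5 kcal/mol between the two. The moves of 193 steps computed alike in its class have the median +4.1 kcal/mol; the middle eight tenths reach from +3.4 kcal/mol to +4.7 kcal/mol: this step lies inside that span. With the median of the class added, the barrier at B3LYP-D3(BJ)/def2-SVP met the one at ωB97M-V/def2-TZVP within 0.7 kcal/mol in eight of ten or more of the counted steps; the same sum and allowance serve for a next step computed alike. If nothing is added, this step's barrier at B3LYP-D3(BJ)/def2-SVP is 4.5 kcal/mol off the one at ωB97M-V/def2-TZVP; once the median is added the distance is 0.4 kcal/mol (the sum: 30.2 kcal/mol): within the allowance. The 193 steps counted include this step.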